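State, for the reaction `c1(N)nccc(n1)-c1sc2ccc(cc2c1C)[C@H]([NH2+:2][C@:8]([O-:10])(C)Oc1ccccc1)CC.c1cc[nH:11][c:7](c1)=[O:3]>>[C@@H](c1ccc2sc(c(c2c1)C)-c1ccnc(N)n1)([NH:2][C@@:8](C)([OH:10])Oc1ccccc1)CC.c1ccc[c:7]([OH:3])[n:11]1`, how high the barrier is and how long N2-H2 and N11-H11 are at the saddle point.

The forecaster could see the structures and the bonds that change, but it could see no number of the calculation. The structures themselves show this much. In the substrate C8 carries a methyl group, a phenoxy group, O10 and N2. O10 bears a negative formal charge and N2 a positive one, and H2 is one of the atoms on N2. The pyridone is a six-membered ring. In it H11 is bonded to N11, and O3 is joined to C7 by a double bond. In the products the former H11 is bonded to O10 and the former H2 to O3, the two formal charges are gone, and the ring carries a hydroxyl group on C7. Two bonds form, O10-H11 and H2-O3, and two break, N2-H2 and N11-H11.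

As drawn, the step is a proton relay via 2-pyridone that turns a zwitterionic tetrahedral adduct into the neutral one.

The forecaster reasoned that the separated charges on N2 and O10 would be poorly stabilised in the gas phase. It expected the barrier to be only a shallow lip above that reactant. The forecaster argued that the alkoxide at O10 should be the strongest base present. It reasoned that O10 should pull H11 first because the contact between H11 and O10 should be short in the reactant. It expected N11-H11 to be clearly stretched at the saddle point, with H11 near the middle of its transfer. The forecaster reasoned that O3 should grow more basic as charge built on the pyridone, and that it should then draw H2 from N2. It expected N2-H2 to be only moderately elongated.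

Now to the calculation. OrbMol v2 (a neural network potential) yielded both energies and geometries. The measure is gas-phase electronic energy, from the minimum at the start of the path; in that minimum the molecules form a single complex.

The energy of the whole step comes to a reaction energy of -4.5 kcal/mol, from one end of the path to the other, with the products together as one complex. For the climb, the calculation yields a barrier of 3.8 kcal/mol. The blind forecast of 2.5 kcal/mol for the barrier came out 1.3 kcal/mol too low. The start is one located arrangement of the partners, in one conformer, which need not be the lowest.

The two new bonds are next. The products carry O10-H11 measuring 0.99 Å at the product end of the path and H2-O3 measuring 1.00 Å at the path's product end. H2-O3 at the saddle point, 1.52 Å, is longer than O10-H11, 1.17 Å.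

Wiberg bond orders were taken from GFN2-xTB. The saddle point shows O10-H11 with a bond order of 0.49 in the transition state and H2-O3 with a bond order of 0.17. The bonds that break stand at N2-H2 with a bond order of 0.71 and N11-H11 with a bond order of 0.37. The heavy-atom frame around the two protons has C8-O10 with a bond order of 1.17, N2-C8 with a bond order of 0.81 and O3-C7 with a bond order of 1.38.

That leaves the two lengths asked for. For the proton of the pyridone, the optimised structures have N11-H11 of length 1.05 Å in the path's first minimum and N11-H11 measuring 1.33 Å at the transition state. The forecast of 1.25 Å for N11-H11 ended up 0.08 Å too short. For the proton on N2, the corresponding pair is N2-H2 measuring 1.04 Å at the path's start and N2-H2 measuring 1.10 Å at the saddle. The forecast of 1.15 Å for N2-H2 proved 0.05 Å too long. The potential was built to copy ωB97M-V with def2-TZVPD. A correction fitted to DFT on like steps lowered the energy of the saddle point by three tenths of a kcal/mol. The electronic energies hold no zero-point energy, while a hydrogen moves in this step.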